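The forecaster's first look fell on the drawn step: `c1ccc([N+:6](=[CH2:2])[O-:7])cc1.O=C(C(F)(F)F)[CH:8]=[CH2:5]>>O=C(C(F)(F)F)[C@H:8]1[O:7][N:6](c2ccccc2)[CH2:2][CH2:5]1`. The step drawn here, read from left to right, is a 1,3-dipolar cycloaddition of a nitrone to an alkene. Partner A is `[CH2:2]=[N+:6]([O-:7])c1ccccc1`, which bears C2, N6 and O7, and partner B is `[CH2:5]=[CH:8]C(=O)C(F)(F)F`, which bears C5 and C8.

The forecaster's first thought was that the trifluoroacetyl group would make the alkene strongly electron-poor. It reasoned that electron flow from the nitrone into the alkene would drive the step.

I stop and read the atoms off the drawing. C2 is the methylene end of partner A. N6 carries the phenyl ring and O7. C5 is the terminal carbon of partner B. C8 carries the trifluoroacetyl group. C2-C5 forms. O7-C8 forms. C2-N6 drops to a single bond. C5-C8 drops to a single bond. The product holds a five-membered ring. In that ring, N6 sits between O7 and C2, and C5 sits between C2 and C8. I have the atoms. Back to the reasoning.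

The forecaster expected C5, the unsubstituted end, to be the better site for the nitrone carbon. It reasoned that O7-C8 would lag because it had to close onto the substituted carbon, and that the carbonyl would hold the charge on C8 while it waited. The forecaster judged the alkene strongly activated and the nitrone carbon unhindered. It concluded that the barrier should be typical of a well-matched pair. The forecaster concluded that the transition state should lie early and that both new bonds would still be long.

Now I turn to the calculation. I commit to the path at hand: exo, with the trifluoroacetyl carbonyl s-cis to the C5-C8 double bond. The path runs in one stage. I go straight to the saddle point. The calculation locates it with a single imaginary frequency of 332i cm-1. I look at what moves in that mode. C2-C5 makes up 88% of the stretching of the two forming bonds in the imaginary mode, and O7-C8 makes up 12% of the stretching of the two forming bonds in the imaginary mode.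

I take C2-C5 now. The optimised structure has C2-C5 at 2.07 Å at the transition state. On this length, the forecast of 2.12 Å for C2-C5 turned out 0.05 Å too long, which counts as a hit. The finished ring has C2-C5 at 1.54 Å at the product end of the path.

I move to the bond on the oxygen. The saddle point holds O7-C8 at 2.39 Å at the transition state. The forecast of 2.42 Å for O7-C8 turned out 0.03 Å too long, which counts as a hit. The finished ring has O7-C8 at 1.45 Å at the product end of the path.

Lengths are settled, so I go on to the bonding. The charges are IAO charges and the bond orders are of Wiberg's kind, in the IAO basis, at B3LYP-D3(BJ)/def2-SVP. The computed structure carries a bond order of 0.45 for C2-C5 at the transition state and a bond order of 0.20 for O7-C8. At the two old bonds I find a bond order of 1.31 for C2-N6 and a bond order of 1.48 for C5-C8. Now I put the new bonds on a scale. C2-C5 has made 45% of its change in bond order, and O7-C8 has made 22% of its change in bond order. The two forming bonds have made 33% of their change in bond order on average. I also note a synchronicity of 0.65 at the transition state. The blind forecast that the transition state would be early holds: the transition state is early.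

That leaves the energy. Energies are given in electronic energy at ωB97M-V/def2-TZVP//B3LYP-D3(BJ)/def2-SVP in the gas phase and a barrier is counted from the separated molecules, unless something else is named. I start with what the geometry costs each partner. Partner A shows an electronic distortion energy of partner A of 9.3 kcal/mol at B3LYP-D3(BJ)/def2-SVP in the gas phase. Partner B shows an electronic distortion energy of partner B of 7.1 kcal/mol at B3LYP-D3(BJ)/def2-SVP in the gas phase. Against those stands an electronic interaction energy of -21.9 kcal/mol between the two distorted partners at the transition state at B3LYP-D3(BJ)/def2-SVP in the gas phase. For the step as a whole the calculation gives a -35.4 kcal/mol reaction energy at ωB97M-V/def2-TZVP//B3LYP-D3(BJ)/def2-SVP in the gas phase, in electronic energy, between the separate, relaxed molecules of the two sides. Now the climb. One figure is a barrier of 11.6 kcal/mol at ωB97M-V/def2-TZVP//B3LYP-D3(BJ)/def2-SVP in the gas phase, in electronic energy, above the complex of the two partners. The other figure is a barrier of 1.8 kcal/mol at ωB97M-V/def2-TZVP//B3LYP-D3(BJ)/def2-SVP in the gas phase, in electronic energy, above the separated molecules. The blind forecast of 10.5 kcal/mol for the barrier in electronic energy above the separated molecules at ωB97M-V/def2-TZVP//B3LYP-D3(BJ)/def2-SVP in the gas phase turned out 8.7 kcal/mol too high.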